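Start with what is drawn. The first partner, `COC(=O)C[N+:1](=[CH2:4])[O-:2]`, carries a terminal methylene carbon, C4, doubly bonded to a positively charged N1, which in turn holds the negatively charged O2. The nitrogen also bears a methylene group that leads to a methyl ester. The other partner, `CC/[CH:3]=[CH:6]/C=O`, is an alkene with an ethyl group on C3 and an aldehyde group on C6, the two groups trans across the double bond.

The product, `CC[C@@H:3]1[O:2][N:1](CC(=O)OC)[CH2:4][C@H:6]1C=O`, is a saturated ring of five atoms with oxygen and nitrogen as neighbours. Two bonds form: C4-C6 is a new bond, and O2-C3 is a new bond. C4-N1 drops to a single bond, and C6-C3 drops to a single bond as well. The formal charges on N1 and O2 are gone in the product. The ethyl group stays on C3, next to the ring oxygen, and the aldehyde stays on C6, next to the former methylene end.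

At the saddle point the reacting atoms form a ring of five atoms; the approach is endo and the enal is s-trans.

How high does this saddle point lie above the two free molecules, and what is released once the ring has closed? A word on conventions comes before any energy: the level is B3LYP-D3(BJ)/def2-SVP in the gas phase and the energies are given in electronic energy, unless something else is named; a barrier is counted from the separated molecules. For the geometry's own level the climb comes out as a 0.6 kcal/mol barrier in electronic energy above the separated molecules at B3LYP-D3(BJ)/def2-SVP in the gas phase. The ring closure itself comes with a -31.8 kcal/mol reaction energy in electronic energy between the separate, relaxed molecules of the two sides at B3LYP-D3(BJ)/def2-SVP in the gas phase.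

A barrier quoted in a paper always belongs to some level. What do the other levels give as single points on these same optimised structures?

Take first the levels that keep the same exchange-correlation recipe and change the basis set. The calculation finds a 0.5 kcal/mol barrier in electronic energy above the separated molecules at B3LYP-D3(BJ)/6-31G(d)//B3LYP-D3(BJ)/def2-SVP in the gas phase, and set against B3LYP-D3(BJ)/def2-SVP, B3LYP-D3(BJ)/6-31G(d)//B3LYP-D3(BJ)/def2-SVP moves the barrier, counted from the separated molecules, by 0.1 kcal/mol, which counts as about the same, both in electronic energy in the gas phase. Its ring closure has a -33.2 kcal/mol reaction energy in electronic energy between the separate, relaxed molecules of the two sides at B3LYP-D3(BJ)/6-31G(d)//B3LYP-D3(BJ)/def2-SVP in the gas phase.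

Next in this line stands a 7.5 kcal/mol barrier in electronic energy above the separated molecules at B3LYP-D3(BJ)/def2-TZVP//B3LYP-D3(BJ)/def2-SVP in the gas phase. Here, set against B3LYP-D3(BJ)/def2-SVP, B3LYP-D3(BJ)/def2-TZVP//B3LYP-D3(BJ)/def2-SVP raises the barrier, counted from the separated molecules, by 6.9 kcal/mol, both in electronic energy in the gas phase. The matching value for the whole step is a -22.2 kcal/mol reaction energy in electronic energy between the separate, relaxed molecules of the two sides at B3LYP-D3(BJ)/def2-TZVP//B3LYP-D3(BJ)/def2-SVP in the gas phase.

Then come the two range-separated levels. One of them yields a 10.1 kcal/mol barrier in electronic energy above the separated molecules at ωB97X-D/def2-TZVP//B3LYP-D3(BJ)/def2-SVP in the gas phase, and set against B3LYP-D3(BJ)/def2-SVP, ωB97X-D/def2-TZVP//B3LYP-D3(BJ)/def2-SVP raises the barrier, counted from the separated molecules, by 9.4 kcal/mol, both in electronic energy in the gas phase. For the closed ring it gives a -29.8 kcal/mol reaction energy in electronic energy between the separate, relaxed molecules of the two sides at ωB97X-D/def2-TZVP//B3LYP-D3(BJ)/def2-SVP in the gas phase.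

The remaining level has a 7.6 kcal/mol barrier in electronic energy above the separated molecules at ωB97M-V/def2-TZVP//B3LYP-D3(BJ)/def2-SVP in the gas phase, with a -34.1 kcal/mol reaction energy in electronic energy between the separate, relaxed molecules of the two sides at ωB97M-V/def2-TZVP//B3LYP-D3(BJ)/def2-SVP in the gas phase. As for the shift, set against B3LYP-D3(BJ)/def2-SVP, ωB97M-V/def2-TZVP//B3LYP-D3(BJ)/def2-SVP raises the barrier, counted from the separated molecules, by 7.0 kcal/mol, both in electronic energy in the gas phase.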